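Which bonds change in the step `C[C@]1([N+](=O)[O-])C[C@H:9]2[CH:8]=[N:4][C@@H:2]1[N:5]=[N:1]2>>C[C@]1([N+](=O)[O-])C[CH:9]=[CH:8][N:4]=[CH:2]1.[N:1]#[N:5]`, and how high is its barrier?

The reactant `C[C@]1([N+](=O)[O-])C[C@H:9]2[CH:8]=[N:4][C@@H:2]1[N:5]=[N:1]2` is bicyclic, with C9 and C2 as its bridgeheads, each bearing one hydrogen. C2 is joined directly to a quaternary ring carbon that carries a methyl group and a nitro group; C9 is joined to a methylene carbon, which links to that same quaternary carbon. As drawn, from left to right, this step is a retro-Diels-Alder loss of dinitrogen from the bicyclic adduct of an azine and an alkene.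

Three two-atom bridges connect C9 and C2: the methylene and quaternary carbons, C8 and N4 with their double bond, and N1 and N5 with theirs. C9-N1 and N5-C2 break. N1-N5, a double bond in the reactant, is the triple bond of `N#N`. C9-C8 rises to a double bond, C2-N4 rises to a double bond, and N4-C8 drops to a single bond. The product `C[C@]1([N+](=O)[O-])C[CH:9]=[CH:8][N:4]=[CH:2]1` has one six-membered ring. C9 now bears its hydrogen, the methylene carbon and C8; C2 bears its hydrogen, the quaternary carbon and N4.

Barriers from the reactant at its lowest located minimum, in electronic energy, in the gas phase, on geometries optimised at B3LYP-D3(BJ)/def2-SVP. -1.3 kcal/mol: by so much this step's barrier moves from B3LYP-D3(BJ)/def2-SVP, 7.3 kcal/mol, to B3LYP-D3(BJ)/def2-TZVP, 6.0 kcal/mol. That move has a median of -1.3 kcal/mol in its class (376 steps computed alike) and runs from -1.5 kcal/mol to -1.1 kcal/mol in eight of ten: this step lies inside that span. Add the class's median to a barrier at B3LYP-D3(BJ)/def2-SVP: in eight of ten or more of these steps the sum lay within 0.2 kcal/mol of the barrier at B3LYP-D3(BJ)/def2-TZVP; on a next step of the class allow for as much. This step's own barriers, 7.3 kcal/mol at B3LYP-D3(BJ)/def2-SVP and 6.0 kcal/mol at B3LYP-D3(BJ)/def2-TZVP, differ by 1.3 kcal/mol; the class's median added gives a sum of 6.0 kcal/mol, 0.0 kcal/mol away: within the allowance. This step is itself among the 376 steps counted.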